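How high is the barrier on each way of joining `C=[N+]([O-])c1ccccc1` to `C=COC`, and what goes along with it?

Let us begin with what the drawings tell us. In `c1ccc([N+:4](=[CH2:9])[O-:7])cc1` the methylene carbon C9 is double-bonded to N4, and N4 carries a phenyl ring and the oxygen O7; the formal plus charge stands on N4, the formal minus charge on O7. In `CO[CH:6]=[CH2:8]` the double bond runs from C6, which bears the methoxy group, to C8, which bears only hydrogens.

Each molecule offers two ends: C9 and O7 on one side, C6 and C8 on the other. Two new bonds close a five-membered ring, and the ends can pair up in two ways. One way forms C9-C6 and O7-C8, with the substituted carbon bonding at carbon: `c1ccc([N+:4](=[CH2:9])[O-:7])cc1.CO[CH:6]=[CH2:8]>>CO[C@H:6]1[CH2:9][N:4](c2ccccc2)[O:7][CH2:8]1`. The other way forms C9-C8 and O7-C6, with the substituted carbon bonding at oxygen: `c1ccc([N+:4](=[CH2:9])[O-:7])cc1.CO[CH:6]=[CH2:8]>>CO[C@H:6]1[O:7][N:4](c2ccccc2)[CH2:9][CH2:8]1`. In both, C9-N4 drops to a single bond, and C6-C8 drops to a single bond. Each pairing has an endo and an exo transition state, with the methoxy group as the reference. That gives four paths to keep apart: endo and exo with the substituted carbon at carbon, endo and exo with the substituted carbon at oxygen.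

Now think as someone would who has only the drawings. The forecaster reasoned that the methoxy group on C6 would feed electron density into the double bond. It reasoned that C8 would then be the nucleophilic end of the alkene. The forecaster thought that C9 would be the electrophilic end of the dipole, with the negative charge on O7. It expected that joining C8 to C9 and C6 to O7 would give the best orbital match. The forecaster expected that both paths at oxygen would lie below both paths at carbon. For endo against exo, the forecaster reasoned that endo would push the methoxy group toward the phenyl ring on N4, and it expected that exo would lie below endo in each pairing. The forecaster judged that the pairing would count for more than the choice of endo or exo.

The setting, unless another is named: electronic energy, ωB97M-V/def2-TZVP//B3LYP-D3(BJ)/def2-SVP, the gas phase, with a barrier measured from the separated molecules. The blind forecast that the barriers would rise in the order the exo substituted carbon at oxygen path, the endo substituted carbon at oxygen path, the exo substituted carbon at carbon path and the endo substituted carbon at carbon path holds as far as the calculation tells them apart: in rising order of the barrier in electronic energy above the separated molecules at ωB97M-V/def2-TZVP//B3LYP-D3(BJ)/def2-SVP in the gas phase: the exo substituted carbon at oxygen path, 7.4 kcal/mol; the endo substituted carbon at oxygen path, 8.7 kcal/mol; the exo substituted carbon at carbon path, 15.9 kcal/mol, and the endo substituted carbon at carbon path, 16.1 kcal/mol, about the same.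

Now take the pair at oxygen. The exo substituted carbon at oxygen path is favoured over the endo substituted carbon at oxygen path, of the paths computed. In the calculation, the barrier in electronic energy above the separated molecules at ωB97M-V/def2-TZVP//B3LYP-D3(BJ)/def2-SVP in the gas phase of the exo substituted carbon at oxygen path lies 1.3 kcal/mol below that of the endo substituted carbon at oxygen path. Across the pairings, the barrier in electronic energy above the separated molecules at ωB97M-V/def2-TZVP//B3LYP-D3(BJ)/def2-SVP in the gas phase of the exo substituted carbon at oxygen path lies 8.5 kcal/mol below that of the exo substituted carbon at carbon path. Against the endo path at carbon, the barrier in electronic energy above the separated molecules at ωB97M-V/def2-TZVP//B3LYP-D3(BJ)/def2-SVP in the gas phase of the exo substituted carbon at oxygen path lies 8.7 kcal/mol below that of the endo substituted carbon at carbon path.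

Next we can look inside the transition states. The bond orders are of Wiberg's kind, in the IAO basis, at B3LYP-D3(BJ)/def2-SVP. How far have the new bonds come on the endo path at oxygen? There C9-C8 has covered 40% of the way to its product bond order at the transition state of the endo substituted carbon at oxygen path, and O7-C6 has covered 23% of the way to its product bond order. C9-C8 is further along than O7-C6 at the transition state of the endo substituted carbon at oxygen path. The two forming bonds have made 32% of their change in bond order on average at the transition state of the endo substituted carbon at oxygen path, and the transition state of the endo substituted carbon at oxygen path is early.

The exo path at oxygen has the same two bonds to watch. C9-C8 has covered 37% of the way to its product bond order at the transition state of the exo substituted carbon at oxygen path, and O7-C6 has covered 22% of the way to its product bond order. The two forming bonds have made 29% of their change in bond order on average, and the transition state of the exo substituted carbon at oxygen path is early.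

Move to the pairing at carbon, where C9-C6 and O7-C8 are the new bonds. On the endo path, C9-C6 has covered 44% of the way to its product bond order at the transition state of the endo substituted carbon at carbon path, and O7-C8 has covered 36% of the way to its product bond order. The two forming bonds have made 40% of their change in bond order on average, and the transition state of the endo substituted carbon at carbon path is central. On the exo path, C9-C6 has covered 43% of the way to its product bond order at the transition state of the exo substituted carbon at carbon path, and O7-C8 has covered 37% of the way to its product bond order. The two forming bonds have made 40% of their change in bond order on average, and the transition state of the exo substituted carbon at carbon path is central.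

How even is the bond making at each transition state? In rising order of the synchronicity at the transition state: the endo substituted carbon at oxygen path, 0.74, and the exo substituted carbon at oxygen path, 0.75, about the same; the endo substituted carbon at carbon path, 0.90, and the exo substituted carbon at carbon path, 0.93, about the same.

Does the share of bond change made at the transition state go along with the barrier here?

Among the four paths, in every pair that differs in both, the lower barrier in electronic energy above the separated molecules at ωB97M-V/def2-TZVP//B3LYP-D3(BJ)/def2-SVP in the gas phase goes with the smaller mean share of their change in bond order that the two forming bonds have made at the transition state; in one further pair the barrier differs though that share does not.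

Now the reaction energies. In rising order of the reaction energy in electronic energy between the separate, relaxed molecules of the two sides at ωB97M-V/def2-TZVP//B3LYP-D3(BJ)/def2-SVP in the gas phase: the endo substituted carbon at oxygen path, -43.4 kcal/mol, and the exo substituted carbon at oxygen path, -43.4 kcal/mol, about the same; the endo substituted carbon at carbon path, -34.1 kcal/mol, and the exo substituted carbon at carbon path, -34.1 kcal/mol, about the same.

Does the reaction energy go along with the barrier as well?

Among the four paths, in every pair that differs in both, the lower barrier in electronic energy above the separated molecules at ωB97M-V/def2-TZVP//B3LYP-D3(BJ)/def2-SVP in the gas phase goes with the lower reaction energy between the separate, relaxed molecules of the two sides; in one further pair the barrier differs though the reaction energy does not.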